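How high is the barrier for this amide? Start with the drawing: `C1=[CH:5][C@H:4](N(C1)C([C@H](CC1CCCC1)CN(C=O)O)=[O:1])[C:6]([NH:7][c:2]1sc(C)c[n:9]1)=[O:3]` The moving part is C6-N7, the bond from the carbonyl carbon C6 to N7, and N7 also carries H7 and the thiazole ring through C2. On the other side, C6 leads to C4, in a nitrogen ring that holds a carbon-carbon double bond ending at C5. That ring nitrogen bears the arm with carbonyl oxygen O1 and the hydroxamic end. What happens here is a turn around the carbon-nitrogen bond of an N-aryl amide. The side of O3 is held by H7 in the starting form and by C2 in the final form. The neural network potential OrbMol v2 supplied both geometries and energies.

The forecaster saw the kind of step, the drawing and a short note on the start, and no number. It reasoned that C2 pointed away from O3 and toward the crowded carbon C4, the less favoured form of a secondary amide, so the motion ran downhill. The end form looked set to gain more than an ordinary amide, since the thiazole could lie flat with its sulfur near O3, though a stabilising contact from H7 or N9 to the folded hydroxamic arm might offset some of that gain. It traced the barrier to lost overlap between the nitrogen lone pair and the carbonyl. That overlap was already weakened, as N7 shared the pair with the electron-poor thiazole, and the ring could still draw on it at the saddle, which softened the cost. It estimated the climb from the more stable end form, then took off the energy gap to reach the figure from the start. At the saddle it pictured C6-N7 stretched, with N7 partly pyramidal.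

Barriers count from the first minimum, in gas-phase electronic energy. The computation shows a climb of 12.5 kcal/mol to the saddle point. The path was followed from one initial conformer. The forecast of 12.0 kcal/mol for the barrier came out 0.5 kcal/mol too low. Counted from the start, the final form is 5.6 kcal/mol lower. That leaves a return barrier of 18.1 kcal/mol. On end minus start the forecaster gave -5.0 kcal/mol, which is 0.6 kcal/mol too high. OrbMol v2 mimics ωB97M-V/def2-TZVPD.

Now the geometry. C6-N7 passes from 1.38 Å through 1.45 Å at the top of the barrier to 1.36 Å. The guess for the axis at the saddle point, 1.43 Å, was 0.02 Å too short. At the top of the barrier C6-C4 reads 1.53 Å; it is 1.53 Å in the starting form and 1.54 Å in the final form. The angle sum at N7 reads about 355° at the top of the barrier, against 360° in the starting form and 360° in the final form. The torsion angle O3-C6-N7-H7 passes from about -15° through 95° at the top of the barrier to about -170°. The dihedral angle O3-C6-N7-C2 is about 170° in the starting form, -106° at the top of the barrier and about 0° in the final form. C2-N7 turns as well on the way: at the top of the barrier the tilt about C2-N7, counted from flat, comes to about 15°; it is about 45° in the starting form and about 5° in the final form. The group joined through C6-C4 turns as well: in the starting form the torsion angle N7-C6-C4-C5 is about 95°, at the top of the barrier 75°, in the final form about 165°. Just one of the two paths over the top was calculated. Worth noting for the arm: the contact H7···O1 passes from 3.8 Å in the starting form to 4.9 Å at the top of the barrier and to 1.9 Å in the final form.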